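The forecaster could see the structures of the reactants and the product, the bonds that change, the level and the medium; it could see no number of the calculation. The reaction as drawn is `C1(C(C(C(=O)OCC)=CN(C=1)c1cc[cH:1][cH:7][c:5]1OC)c1ccccc1)C(OCC)=O.F[C:3](F)F>>C1(N2C=C(C(C(=C2)C(OCC)=O)c2ccccc2)C(=O)OCC)[C:5](OC)[C@@H:7]([CH:1]=CC=1)[C:3](F)(F)F`. In the substrate, C7 carries a hydrogen atom and lies between C1 and C5 in the benzene ring. C5 bears the methoxy group, and the ring carbon next to C5 bears the nitrogen of a second six-membered ring, which holds two ester groups and a phenyl group. The trifluoromethyl radical brings C3 to C7, and C7-C3 is the one bond that forms. In the product as drawn, C7 bears hydrogen and the trifluoromethyl group, and C5 is the radical carbon. The change drawn is an attack of a small carbon radical on a ring carbon of a six-membered aromatic ring.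

The forecaster reasoned that a strong carbon-carbon sigma bond would repay what the ring would give up, so the step should release energy and the transition state should come early. Attack at C7 was expected to place the unpaired electron mainly on C5, on C1 and on the ring carbon para to C7. Spin on C5 would lie beside the oxygen lone pairs, and the methoxy group should stabilise the adduct. The forecaster judged the ring fairly electron-rich, and it thought the nitrogen lone pair largely drawn into the ester arms. The electron-poor radical should interact well with the high-lying occupied orbitals of the ring, and polar charge transfer should lower the barrier further. The forecaster thought that the pyramidal radical would need little reorganisation. It concluded that the barrier would be positive, and it expected a long forming C7-C3 bond.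

Barriers count from the separated molecules, in gas-phase electronic energy. The source of both energies and geometries is OrbMol v2, which is a neural network potential. The step has a reaction energy that comes to -21.6 kcal/mol between the separated, relaxed molecules of the two sides. The addition at C7 faces a barrier of 2.9 kcal/mol. The blind guess of 2.0 kcal/mol for the barrier lay 0.9 kcal/mol too low. The path started from one starting conformer.

The ring bonds around C7 carry a C7-C5 distance of 1.39 Å in the path's first minimum and a C1-C7 distance of 1.39 Å at the reactant end. The same two bonds show C7-C5 of length 1.41 Å at the saddle and a C1-C7 distance of 1.42 Å at the saddle point. Their third picture has a C7-C5 distance of 1.50 Å at the path's product end and a C1-C7 distance of 1.50 Å at the product end. The new bond shows C7-C3 of length 1.54 Å at the product end and a C7-C3 distance of 2.18 Å at the saddle. The guess of 2.40 Å for C7-C3 proved 0.22 Å too long. The potential was trained to match ωB97M-V with def2-TZVPD. The energy of the separated reactants was raised by four tenths of a kcal/mol, a shift fitted to DFT on related steps.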